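Let's begin with the drawing, and with what sits on each reacting atom. Here is one partner: `C[N-:9][N+:1]#[C:7]c1ccc(F)cc1`. C7 carries a benzene ring that bears a fluorine. N1, with its formal positive charge, has C7 and N9 as its two neighbours. N9, with its formal negative charge, carries a methyl group. Here is the other partner: `CC[C:6]#[CH:2]`. You are looking at an alkyne with two different ends: C2 carries a hydrogen, and C6 carries an ethyl group.

Put side by side, the reaction as drawn is `C[N-:9][N+:1]#[C:7]c1ccc(F)cc1.CC[C:6]#[CH:2]>>CC[c:6]1[c:7](-c2ccc(F)cc2)[n:1][n:9](C)[cH:2]1`. The step drawn here, read from left to right, is a 1,3-dipolar cycloaddition of a nitrile imine to an alkyne.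

Now read the two sides against each other. C7-C6 forms and N9-C2 forms, so the chain of C7, N1 and N9 becomes linked to both alkyne carbons. Both C7-N1 and C6-C2 are drawn as triple bonds on the left side, and both stand inside the new ring on the right. The product, `CC[c:6]1[cH:2][n:9](C)[n:1][c:7]1-c1ccc(F)cc1`, holds a five-membered ring with its two nitrogens side by side. C2 keeps its hydrogen and ends up next to N9, the ring atom with the methyl group. C6, with its ethyl group, ends up next to C7, with its fluorine-bearing benzene ring.

To walk the path with me, you need two conventions. What follows is electronic energy at B3LYP-D3(BJ)/def2-SVP in the gas phase, with each barrier counted from the complex of the two partners, wherever nothing else is named. Also, by bond order is meant the Wiberg bond order in the IAO basis, by charge the IAO charge. One plain statement about the path as a whole: the path has a single stage.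

Where does the transition state lie? The transition state comes at 23% of the stretch of the path in which the bonds change.

How high is it? The climb in the calculation comes out as an 11.6 kcal/mol barrier in electronic energy above the complex of the two partners at B3LYP-D3(BJ)/def2-SVP in the gas phase. Right beside it stands a 13.4 kcal/mol barrier in electronic energy above the complex of the two partners at ωB97M-V/def2-TZVP//B3LYP-D3(BJ)/def2-SVP in the gas phase.

How far have the two forming bonds come at that saddle point? Early or late is judged here by the bond orders: on average the two forming bonds have come 16% of their way at the transition state (early under 40%, late over 60%), which makes it early; the place on the way, in per cent of the stretch, is a second measure.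

Now walk on along the path and watch C7-C6 and N9-C2. At 51% of the stretch of the path in which the bonds change, the electronic energy at B3LYP-D3(BJ)/def2-SVP in the gas phase is 3.6 kcal/mol below the complex of the two partners, with C7-C6 at 2.02 Å (bond order 0.64), N9-C2 at 2.02 Å (0.61).

Stay with the same atoms, C7 and C6 on one side of the ring and N9 and C2 on the other. At 96% of that stretch the energy is -78.5 kcal/mol, with C7-C6 at 1.51 Å (bond order 1.19), N9-C2 at 1.44 Å (1.17).

The path goes on beyond the point at 96% of that stretch: the energy there is still 24.6 kcal/mol above the minimum at the product end of the path. The calculation gives a reaction energy of -103.1 kcal/mol in electronic energy between the minima at the two ends of the path at B3LYP-D3(BJ)/def2-SVP in the gas phase.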